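`CC(C)(F)[C:9]#[CH:7].C[BH:2]C>>CC(C)(F)[C:9](=[CH2:7])[B:2](C)C`

`CC(C)(c1ccoc1)[C:9]#[CH:7].C[BH:2]C>>CC(C)(c1ccoc1)[C:9](=[CH2:7])[B:2](C)C`

The two reactions shown share their class: either one, taken from left to right as drawn, is a hydroboration of an alkyne by a free monomeric borane, boron and hydrogen adding to one side over four centres.

The single change between the two structures is one group: a fluorine atom in the fluoro member, a 3-furyl group in the 3-furyl member. That group is a five-membered ring with one oxygen atom, attached through a ring carbon one atom removed from the oxygen. On the left-hand side of each reaction stand two molecules. One is a terminal alkyne, with the hydrogen-bearing C7 at its end and C9 as the inner alkyne carbon; C9 is bonded to a carbon that carries two methyl groups and the changed group. The other is a borane in which B2 carries two methyl groups and H2. On the right-hand side of each reaction stands one molecule, an alkene with a terminal methylene group at C7. In both reactions the right-hand side has the new bonds C9-B2 and C7-H2, and B2-H2 is gone; C9-C7, drawn triple on the left, is drawn double on the right. The changed group stands on the carbon next to C9, on each side of each reaction.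

Either member's reaction energy is a difference between the separate, relaxed molecules of the two sides: right-hand side less left-hand side; the four numbers rest on the structures optimised at B3LYP-D3(BJ)/def2-SVP, on which the harmonic frequencies are computed at the same level; only the kind of energy changes; level and medium stay B3LYP-D3(BJ)/def2-SVP and the gas phase; a difference of 1.0 kcal/mol or less is too close to call; above that, the lower reaction energy is the more negative or less positive one; free energy is meant at 298.15 K, with each molecule as an ideal gas at 1 atm; two molecules end as one in both reactions: translation and rotation are given up for vibration, a loss of entropy that the free energy counts and the electronic energy does not.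

The fluoro member's reaction energy in electronic energy amounts to -54.9 kcal/mol, the 3-furyl member's to -50.8 kcal/mol; the two differ by 4.1 kcal/mol, with the fluoro member the lower.

In free energy the reaction energy of the fluoro member is -38.8 kcal/mol and that of the 3-furyl member -33.8 kcal/mol: the fluoro member is lower in reaction energy by 5.0 kcal/mol.

Run the 3-furyl member's reaction forwards and the fluoro member's backwards, on paper: the energy of that exchange is the 3-furyl member's reaction energy less the fluoro member's.

The fluoro member's reaction energy shifts by +16.1 kcal/mol between electronic energy and free energy; the 3-furyl member's shifts by +17.0 kcal/mol; that takes the difference from +4.1 kcal/mol to +5.0 kcal/mol: a change of 0.9 kcal/mol.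

For 90 counted pairs from 68 reactions of the class, 0.4 kcal/mol is the median size of a difference's change, 15.7 kcal/mol that of a reaction energy's shift; in eight pairs out of ten the change is 0.8 kcal/mol or less; a lower member is named in electronic energy in 57 pairs; in free energy that member stays lower in 54, gives way in none, and the call is too close in 3; the pairs counted for the class include this pair.

If a further pair from the class is to be judged, take the difference in free energy to be its value in electronic energy: within 0.8 kcal/mol of that value eight times out of ten; the ranking is kept in 54 of 57 ranked pairs; one reaction energy alone shifts by 15.7 kcal/mol in the median, at least double the 0.4 kcal/mol of a difference; what is measured is the change of the kind of energy, not the error of the harmonic treatment.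

This pair's own difference changes by 0.9 kcal/mol between the two settings, outside the rule's 0.8 kcal/mol; the ranking is the same both times: the fluoro member lies lower in electronic energy and in free energy.

How often such an estimate holds was counted on some computed cases of the class; for further cases it may hold less often.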